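I begin where the forecaster began, with the structures: `CO[C:2]1=[C:1](c2ncco2)[CH2:9][C:4](=O)[O:5][CH2:6]1>>CO[C:2]([C:1](c1ncco1)=[CH2:9])=[CH2:6].O=[C:4]=[O:5]`. The forecaster reasoned that six electrons would move around the ring in a cyclic array.

As drawn, from left to right, this step is a retro-hetero-Diels-Alder loss of carbon dioxide from a 3,6-dihydro-2-pyranone to a diene.

I read the drawing before going further. The ring has six members. I walk around it atom by atom: C2, C1, C9, C4, O5, C6. C2 and C1 share the ring double bond. C2 carries the methoxy group. C1 carries the oxazole ring. C9 is the ring methylene between C1 and C4. C4 is the carbonyl carbon of the lactone. O5 is the ring oxygen, and C6 is the second ring methylene, joined to O5 and C2. Two bonds break: C9-C4 and C6-O5. C9-C1 rises to a double bond. C2-C6 rises to a double bond. C1-C2 drops to a single bond. O5-C4 rises to a double bond, and C4 leaves with both its oxygens as carbon dioxide.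

Now the forecast, step by step. The forecaster reasoned that no charged or radical intermediate would be needed. It expected both bonds to break in one transition state, though not in perfect step. The forecaster reasoned that the methoxy group would help C6 let go of O5, but this is probably mistaken, as the group sits on the middle carbon of the allyl unit and cannot stabilise a positive charge on C6 by resonance. It reasoned that the oxazole ring would extend conjugation onto C1 during the change. The forecaster argued that carbon dioxide would be an exceptionally stable molecule to lose. The forecaster concluded that the barrier should sit well below the cost of a simple ring opening. The forecaster judged the carbon-oxygen bond to be the weaker and more polar of the two. It expected C6-O5 to be the more advanced bond and C9-C4 to stretch to the longer distance. The forecaster concluded that the transition state should be central.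

Now the calculation. I go straight to the saddle point. It has a single imaginary frequency of 478i cm-1. I check the route as well: the path runs in one stage.

I take C9-C4. The path starts from a C9-C4 distance of 1.52 Å at the reactant end of the path. The optimised structure then has a C9-C4 distance of 1.70 Å at the transition state. The forecast of 2.30 Å for C9-C4 was 0.60 Å too long.

I turn to C6-O5. Here the path starts from a C6-O5 distance of 1.42 Å at the reactant end of the path. Next comes a C6-O5 distance of 2.23 Å at the transition state. The forecast of 2.05 Å for C6-O5 was 0.18 Å too short.

How high is the climb? I fix the terms. Energies are given in enthalpy at ωB97X-D/def2-TZVP//B3LYP-D3(BJ)/def2-SVP in the gas phase, unless something else is named, and a barrier is counted from the reactant at its lowest located minimum. Both ends of the step are in hand, with a reaction energy in enthalpy between the separate, relaxed molecules of the two sides at ωB97X-D/def2-TZVP//B3LYP-D3(BJ)/def2-SVP in the gas phase that comes to -5.1 kcal/mol. Now the saddle point itself. Keeping the structures of the saddle point and of the minima on both sides as B3LYP-D3(BJ)/def2-SVP gave them, the barrier in enthalpy above the reactant at its lowest located minimum in the gas phase is 39.3 kcal/mol at B3LYP-D3(BJ)/def2-SVP, 37.7 kcal/mol at B3LYP/6-31G(d), 46.5 kcal/mol at M06-2X/6-311+G(d,p), 41.1 kcal/mol at PBE0-D3(BJ)/def2-TZVP and 44.5 kcal/mol at ωB97X-D/def2-TZVP. The blind forecast of 33.0 kcal/mol for the barrier in enthalpy above the reactant at its lowest located minimum at ωB97X-D/def2-TZVP//B3LYP-D3(BJ)/def2-SVP in the gas phase was 11.5 kcal/mol too low.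

What does a continuum medium do to that climb? Going from the gas phase to a conductor-like polarizable continuum model of toluene at B3LYP-D3(BJ)/def2-SVP, in electronic energy, lowers the barrier, counted from the reactant at its lowest located minimum, by 3.1 kcal/mol. Going from the gas phase to a conductor-like polarizable continuum model of acetonitrile at B3LYP-D3(BJ)/def2-SVP, in electronic energy, lowers the barrier, counted from the reactant at its lowest located minimum, by 6.0 kcal/mol.

One question remains: the look of the transition state. The bond orders are of Wiberg's kind, in the IAO basis and the charges are IAO charges, at B3LYP-D3(BJ)/def2-SVP. The carbon skeleton of the new diene carries C9-C1 with a bond order of 1.20 at the transition state, C2-C6 with a bond order of 1.45 and C1-C2 with a bond order of 1.28. In the leaving unit I read O5-C4 with a bond order of 1.47. I set the charges side by side. The path opens with O5 with a charge of -0.33 e at the reactant end of the path and reaches O5 with a charge of -0.44 e at the transition state. Then I check the carbon across that bond, which opens as C6 with a charge of -0.07 e at the reactant end of the path and reaches C6 with a charge of -0.18 e at the transition state.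

Now the two breaking bonds. The bond order of C9-C4 at the transition state, 0.69, is larger than that of C6-O5, 0.27. C9-C4 stands at 29% of its change in bond order at the transition state, and C6-O5 stands at 72% of its change in bond order. The motion at the saddle point comes next: C9-C4 makes up 45% of the stretching of the two breaking bonds in the imaginary mode, and C6-O5 makes up 55% of the stretching of the two breaking bonds in the imaginary mode. Along the path C9-C4 lags behind C6-O5. On average the two breaking bonds stand at 50% of their change in bond order at the transition state. The blind forecast that the transition state would be central holds: this is a central transition state.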